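`C[c:7]1c(=O)o[cH:1][cH:9][cH:8]1.c1csc([C:4]#[CH:3])c1>>C[C@:7]12C(=O)O[C@H:1]([CH:9]=[CH:8]1)[CH:3]=[C:4]2c1cccs1`

`C[c:7]1c(=O)o[cH:1][cH:9][cH:8]1.CS[C:4]#[CH:3]>>CS[C:4]1=[CH:3][C@@H:1]2OC(=O)[C@@:7]1(C)[CH:8]=[CH:9]2`

Each of the two reactions drawn here, read from left to right, is a Diels-Alder reaction of a 2-pyrone with an alkyne.

Both the 2-thienyl member and the methylthio member start from the same pyrone. It is a six-membered unsaturated lactone. Its carbonyl carbon stands between the ring oxygen and C7, and C7 carries a methyl group. Going round the ring from C7 come C8, C9 and C1, and C1 closes back onto the ring oxygen. The partner in both reactions is a terminal alkyne, with a hydrogen on C3 and a substituent on C4.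

The bond changes are the same in both members. C7-C4 forms and C1-C3 forms, so the alkyne is stitched across the two ends of the pyrone's diene, and no bond breaks outright. C4-C3 goes from a triple bond to a double bond. C7-C8 drops to a single bond, C9-C1 drops to a single bond, and C8-C9 rises to a double bond.

The one group that differs stands on C4, an atom that gains a bond. In the 2-thienyl member, C4 carries a thiophene ring, attached through the ring carbon next to its sulfur. In the methylthio member, C4 carries a sulfur atom that bears a methyl group.

Each product is a bridged bicyclic lactone: an all-carbon six-membered ring with two double bonds, spanned by the ester bridge. C7 ends up with four carbon neighbours, one of them C4, and C1 is bonded to the ring oxygen, C9 and C3.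

Both levels use one set of geometries, optimised at B3LYP-D3(BJ)/def2-SVP; which barrier is the lower is said only for gaps over 1.0 kcal/mol; the two barriers have the same kind of zero: the separated molecules; the barriers are given in electronic energy, in the gas phase.

For the 2-thienyl member the barrier at B3LYP-D3(BJ)/def2-SVP is 14.1 kcal/mol, for the methylthio member it is 15.2 kcal/mol; the gap is 1.1 kcal/mol, and the lower barrier is the 2-thienyl member's.

The barriers at B3LYP-D3(BJ)/def2-TZVP are 17.8 kcal/mol for the 2-thienyl member and 19.2 kcal/mol for the methylthio member; the gap is 1.4 kcal/mol, and the lower barrier is the 2-thienyl member's.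

The change from B3LYP-D3(BJ)/def2-SVP to B3LYP-D3(BJ)/def2-TZVP moves the 2-thienyl member's barrier by +3.7 kcal/mol and the methylthio member's by +4.0 kcal/mol; with its sign, as the methylthio member's barrier less the 2-thienyl member's, the gap reads +1.1 kcal/mol and then +1.4 kcal/mol: a move of 0.3 kcal/mol.

Among 533 counted pairs that 315 reactions of the class form, the sizes of the moves have these medians: 3.7 kcal/mol for a barrier, 0.5 kcal/mol for a gap; for eight of ten gaps the move is 1.0 kcal/mol or less; 344 of the pairs have a gap that is called at B3LYP-D3(BJ)/def2-SVP: at B3LYP-D3(BJ)/def2-TZVP the order is kept in 296 of these, turned round in none and too close to call in 48; this pair is among those counted.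

If a further pair of this class is in question, what the gap is at B3LYP-D3(BJ)/def2-SVP serves as the estimate at B3LYP-D3(BJ)/def2-TZVP, and eight of ten stay within 1.0 kcal/mol of that; a single barrier is another matter: its median move, 3.7 kcal/mol, is at least twice the gap's, 0.5 kcal/mol; none of these numbers says how accurate either level is.

The gap of this pair moves by 0.3 kcal/mol, which lies within the 1.0 kcal/mol that covers eight cases of ten; the 2-thienyl member has the lower barrier at B3LYP-D3(BJ)/def2-SVP and at B3LYP-D3(BJ)/def2-TZVP alike: the order holds.

How often such an estimate holds was counted on some computed cases of the class; for further cases it may hold less often.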